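Which bonds between the labelled atoms have to be made and broken in `O=[C:1]=[C:4](F)F.Cl[C:8]#[CH:5]>>O=[C:1]1[C:4](F)(F)[CH:5]=[C:8]1Cl`? The step drawn here, read from left to right, is a [2+2] cycloaddition of a ketene with an alkyne to a cyclobutenone. The left side holds two molecules: the ketene `O=[C:1]=[C:4](F)F`, with two fluorine atoms on its terminal carbon C4 and with C1 as its carbonyl carbon, and the alkyne `[CH:5]#[C:8]Cl`, with a chlorine atom on C8 and a hydrogen atom on C5. The right side holds one molecule, the cyclobutenone `O=[C:1]1[C:8](Cl)=[CH:5][C:4]1(F)F`, a four-membered ring. Two bonds form: C4-C5 joins the carbon bearing the fluorine atoms to the carbon bearing the hydrogen atom, and C1-C8 joins the carbonyl carbon to the carbon bearing the chlorine atom. Neither of the two multiple bonds at the reacting atoms is lost entirely: C4-C1, a double bond in the ketene, drops to a single bond, and C8-C5, a triple bond in the alkyne, is a double bond in the cyclobutenone. Both reaction energies are taken between the separate, relaxed molecules of the two sides, the reactant side's energy being taken off the product side's; geometries, harmonic frequencies and energies are all computed at B3LYP-D3(BJ)/def2-SVP in the gas phase; the class is one in which two molecules become one; 298.15 K, every species an ideal gas at 1 atm. For this step the calculation gives a reaction energy of -77.6 kcal/mol in electronic energy and of -62.2 kcal/mol in free energy: its correction is +15.4 kcal/mol. +12.9 kcal/mol is the entropy term by itself: two freely moving molecules have become one, which trades translation and rotation for vibration; zero-point energy and thermal enthalpy make up the other +2.5 kcal/mol of the correction. Whatever the class, over 22,021 computed steps in which two molecules become one, the largest with 28 non-hydrogen atoms, the middle one of the corrections is +18.1 kcal/mol; four in five stay between +16.1 kcal/mol and +19.7 kcal/mol; without a class to go by, the estimate is the electronic reaction energy plus 18.1 kcal/mol, give or take 2.0 kcal/mol. That count is mostly of cycloadditions, though, and a whole class of any kind can lie outside its margin, often at about 15 kcal/mol. Within the class, over 76 counted steps, the correction has its median at +15.9 kcal/mol; +15.0 kcal/mol to +17.3 kcal/mol holds four of five; this step lies inside that range. The class's rule gives a further step's reaction energy in free energy as its electronic reaction energy plus 15.9 kcal/mol, give or take 1.4 kcal/mol, as far as that range reaches from the median; the margins told here describe the correction's spread, not the reaction energy's accuracy. For this step the count of molecules alone leads to -59.5 kcal/mol, the calculation to -62.2 kcal/mol: a gap of 2.7 kcal/mol, outside the count's margin of 2.0 kcal/mol. The class's rule, worked likewise: -77.6 kcal/mol plus 15.9 kcal/mol gives -61.7 kcal/mol, 0.5 kcal/mol from the computed -62.2 kcal/mol, inside the class's margin of 1.4 kcal/mol; of the two the class's rule lands nearer.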